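The bonds to be made and broken stand in the labels of `C=C[N:5]([C:3](=C)N)[CH2:2][N:7](N)N>>C=C[N:5]=[CH2:2].C=[C:3](N)[N:7](N)N`: N7-C3 forms, while C3-N5 and N7-C2 break, and C2-N5 rises to a double bond in the same step. In the reactant, N5 carries a vinyl group and is bonded to both C2 and C3. C2 is a methylene carbon that links N5 to N7, and N7 carries two amino groups. C3 carries an amino group and a terminal methylene group. In the products, N7 with its amino groups is bonded to C3, while N5 and C2 belong to a separate molecule with the vinyl group on N5. At the saddle point, the reacting atoms C2, C3, N5 and N7 form a ring of four atoms.

This saddle point and the minima on both sides were optimised at B3LYP-D3(BJ)/def2-SVP in the gas phase; each other level is a single point on those geometries. How high does the saddle point stand above the reactant, and how far does that height differ from level to level? What separates the two ends of the path? What follows is electronic energy at B3LYP-D3(BJ)/def2-SVP in the gas phase wherever nothing else is named, with each barrier counted from the minimum at the reactant end of the path. The optimisation level itself yields a barrier in electronic energy above the minimum at the reactant end of the path at B3LYP-D3(BJ)/def2-SVP in the gas phase that comes to 59.8 kcal/mol. The single points start with a barrier in electronic energy above the minimum at the reactant end of the path at M06-2X/def2-TZVP//B3LYP-D3(BJ)/def2-SVP in the gas phase that comes to 63.7 kcal/mol. The second single point yields a barrier in electronic energy above the minimum at the reactant end of the path at ωB97M-V/def2-TZVP//B3LYP-D3(BJ)/def2-SVP in the gas phase that comes to 61.7 kcal/mol.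

Now the two ends of the path. The optimisation level itself yields a 12.5 kcal/mol reaction energy in electronic energy between the minima at the two ends of the path at B3LYP-D3(BJ)/def2-SVP in the gas phase. The single points start with a 14.5 kcal/mol reaction energy in electronic energy between the minima at the two ends of the path at M06-2X/def2-TZVP//B3LYP-D3(BJ)/def2-SVP in the gas phase. The second single point yields a 13.4 kcal/mol reaction energy in electronic energy between the minima at the two ends of the path at ωB97M-V/def2-TZVP//B3LYP-D3(BJ)/def2-SVP in the gas phase.

What separates each single-point barrier from the barrier at the level of the geometry? Set against B3LYP-D3(BJ)/def2-SVP, M06-2X/def2-TZVP//B3LYP-D3(BJ)/def2-SVP raises the barrier, counted from the minimum at the reactant end of the path, by 3.9 kcal/mol, both in electronic energy in the gas phase. Set against B3LYP-D3(BJ)/def2-SVP, ωB97M-V/def2-TZVP//B3LYP-D3(BJ)/def2-SVP raises the barrier, counted from the minimum at the reactant end of the path, by 1.8 kcal/mol, both in electronic energy in the gas phase.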